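`C[CH:5]=[N+:7]=[N-:9].C/[CH:1]=[CH:4]/C=O`

Two new bonds have to be made in this case, C5-C4 and N9-C1, and no bond of either partner is broken outright. The reactants are `C[CH:5]=[N+:7]=[N-:9]`, a diazo compound with a formal positive charge on N7 and a formal negative charge on N9, and `C/[CH:1]=[CH:4]/C=O`, in which C4 carries the aldehyde group and C1 a methyl group. In the product `C[C@H:5]1[N:7]=[N:9][C@@H:1](C)[C@@H:4]1C=O` the carbon end C5 of the diazo unit is joined to C4 and the terminal nitrogen N9 to C1. C5-N7 drops to a single bond, and C4-C1 drops to a single bond as well. The drawn product is a ring of five members that keeps a double bond between its two nitrogen atoms and has three stereocentres. At the saddle point the reacting atoms form a ring of five atoms, and the aldehyde's carbonyl group is s-trans to the reacting C4-C1 double bond.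

How high does this saddle point lie? And is there one answer to that question, or one for each way of evaluating the energy on the same structures? A convention has to be fixed at this point: what follows is electronic energy at ωB97M-V/def2-TZVP on geometries from B3LYP-D3(BJ)/def2-SVP in the gas phase wherever nothing else is named, with each barrier counted from the separated molecules. On that footing the calculation finds a barrier in electronic energy above the separated molecules at ωB97M-V/def2-TZVP//B3LYP-D3(BJ)/def2-SVP in the gas phase that comes to 11.4 kcal/mol.

What do the other available levels give for the same geometries? Set side by side, keeping the structures of the saddle point and of the minima on both sides as B3LYP-D3(BJ)/def2-SVP gave them, the barrier in electronic energy above the separated molecules in the gas phase is 8.3 kcal/mol at B3LYP-D3(BJ)/def2-SVP, 11.1 kcal/mol at ωB97X-D/def2-SVP, 13.6 kcal/mol at ωB97X-D/def2-TZVP and 11.4 kcal/mol at ωB97M-V/def2-TZVP. Each value can also be read against the level that supplied the geometry. For the change of functional alone, going from B3LYP-D3(BJ)/def2-SVP to ωB97X-D/def2-SVP//B3LYP-D3(BJ)/def2-SVP, in electronic energy in the gas phase, raises the barrier, counted from the separated molecules, by 2.8 kcal/mol. With the other basis set as well, going from B3LYP-D3(BJ)/def2-SVP to ωB97X-D/def2-TZVP//B3LYP-D3(BJ)/def2-SVP, in electronic energy in the gas phase, raises the barrier, counted from the separated molecules, by 5.4 kcal/mol.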